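How far apart do two kinds of calculation put the barrier of this step, `O=c1o[cH:7][cH:3][cH:4][cH:6]1.C[Si](C)(C)O[CH:5]=[CH2:2]>>C[Si](C)(C)O[C@@H:5]1[C@@H:7]2OC(=O)[C@@H:6]([CH:4]=[CH:3]2)[CH2:2]1`, and what do I allow for on a next step of its kind?

C6-C2 and C7-C5 have to be made, and no bond is drawn as breaking. As drawn, from left to right, this step is a Diels-Alder reaction of a 2-pyrone with an alkene. Start with the pyrone, a six-membered ring of the ring oxygen, the carbonyl carbon and four carbons bearing one hydrogen each. C6 is joined to the carbonyl carbon, and C7 is joined to the ring oxygen. The alkene partner is a silyl vinyl ether: C5 bears one hydrogen and the trimethylsilyloxy group, and C2 is a methylene end. In the drawing, C2-C5 drops to a single bond. C6-C4 and C3-C7 each drop to a single bond as well, and C4-C3 rises to a double bond. What is new in the product is a six-membered carbon ring, bridged across C6 and C7 by the lactone unit of carbonyl carbon and ring oxygen. C5 now carries the trimethylsilyloxy group on a saturated ring carbon, and C2 is a ring methylene.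

The geometries come from B3LYP-D3(BJ)/def2-SVP; the barriers, electronic energies in the gas phase, count from the separated molecules. 17.1 kcal/mol at B3LYP-D3(BJ)/def2-SVP, 23.8 kcal/mol at ωB97M-V/def2-TZVP: this step's barrier moves by +6.7 kcal/mol between the two. That move has a median of +4.7 kcal/mol in its class (180 steps computed alike) and runs from +3.9 kcal/mol to +6.2 kcal/mol in eight of ten: this step lies over the upper end of that span. For a next step computed alike expect the barrier at ωB97M-V/def2-TZVP within 1.5 kcal/mol of its barrier at B3LYP-D3(BJ)/def2-SVP plus the class's median: eight of ten or more of the counted steps lay inside. Left as it stands, this step's 17.1 kcal/mol at B3LYP-D3(BJ)/def2-SVP lies 6.7 kcal/mol from its barrier at ωB97M-V/def2-TZVP; once the median is added the distance is 2.0 kcal/mol (the sum: 21.8 kcal/mol): outside the allowance. This step is itself among the 180 steps counted.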